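`[Cl:7][C:8][Cl:3].CC(=O)OCC[C:2]#[CH:9]`

Two bonds to make, C8-C9 and C8-C2, and none to break, in this reaction: `[Cl:7][C:8][Cl:3].CC(=O)OCC[C:2]#[CH:9]>>CC(=O)OCC[C:2]1=[CH:9][C@@:8]1([Cl:7])[Cl:3]`. The step drawn here, read from left to right, is an addition of a singlet carbene to an alkyne (a cyclopropene forms).

Notes for later, partner by partner. The carbene, `[Cl:7][C:8][Cl:3]`, is one carbon, C8, carrying two chlorines, Cl7 and Cl3, and nothing else: no hydrogen, and two bonds in all at C8 as drawn. The alkyne, `[CH:9]#[C:2]CCOC(C)=O`, is a terminal one. Its triple bond runs between C9, which carries the hydrogen, and C2, which carries the chain. From C2 the chain runs through two methylene groups to an oxygen, and that oxygen belongs to an acetate ester, with a carbonyl and a methyl group beyond it. None of the ester atoms has a label in the reaction, and none of the ester's bonds changes as drawn. The same goes for the chain: C2 keeps it, and C9 keeps its hydrogen. Both new bonds end at C8, one from each alkyne carbon. The product, `CC(=O)OCC[C:2]1=[CH:9][C:8]1([Cl:7])[Cl:3]`, has one new feature: a three-membered ring of C2, C9 and C8. Inside that ring C9-C2 is drawn as a double bond, where the alkyne had a triple bond. C8 now bears both chlorines and has four bonds in all, while C2 bears the chain with the ester at its end.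

The geometries come from B3LYP-D3(BJ)/def2-SVP; the barriers, electronic energies in the gas phase, count from the complex of the two partners. The two molecules first bind to a complex that lies 5.3 kcal/mol below them at B3LYP-D3(BJ)/def2-SVP; the saddle point lies above that complex and 1.6 kcal/mol below the separated molecules: hence the barriers here count from the complex. Keep basis-set superposition in mind: with a double-zeta basis, partners that sit close use each other's basis functions, so the complex and the saddle point both come out a few kcal/mol too low relative to the separated molecules. +3.4 kcal/mol: by so much this step's barrier moves from B3LYP-D3(BJ)/def2-SVP, 3.7 kcal/mol, to ωB97M-V/def2-TZVP, 7.1 kcal/mol. Among the 111 steps of its class computed alike the median move is +3.5 kcal/mol; between +2.4 kcal/mol and +5.5 kcal/mol lie eight of ten: this step lies inside that span. For a next step of this class computed alike: add the class's median to the barrier at B3LYP-D3(BJ)/def2-SVP and allow for 2.0 kcal/mol: in eight of ten or more of these steps the sum lay that near the barrier at ωB97M-V/def2-TZVP. This step's own sum, 7.2 kcal/mol, misses its barrier at ωB97M-V/def2-TZVP by 0.1 kcal/mol: within the allowance; with nothing added the two barriers lie 3.4 kcal/mol apart; this step is itself among the 111 steps counted.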